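`C1CC1[N+:3](=[CH2:9])[O-:2].C[C:1]#[CH:5]`

The question is what goes with the barrier when five nitrones, alike except for the group on N3, add to propyne.

Each nitrone has a methylene end, C9, double-bonded to N3; N3 carries a positive formal charge, the negatively charged O2 and the varied group. In propyne, C1 bears the methyl group and C5 bears a hydrogen. The reaction of the cyclopropyl member, `C1CC1[N+:3](=[CH2:9])[O-:2].C[C:1]#[CH:5]>>C[C:1]1=[CH:5][CH2:9][N:3](C2CC2)[O:2]1`, stands for all five. Two bonds form, C9-C5 and O2-C1. C9-N3 drops to a single bond, and the triple bond C5-C1 becomes the double bond of the product. At the transition state the reacting atoms form a ring of five atoms.

The varied group stands on N3, the atom that joins C9 and O2, so it is one bond away from each of these two ends. Two members attach through a ring carbon: cyclopropyl, `C=[N+]([O-])C1CC1`, and phenyl, `C=[N+]([O-])c1ccccc1`. Three attach through a methylene carbon: allyl, `C=CC[N+](=C)[O-]`, with a carbon-carbon double bond beyond it; ethyl, `C=[N+]([O-])CC`, with a methyl group beyond it; and (methoxycarbonyl)methyl, `C=[N+]([O-])CC(=O)OC`, with the ester group beyond it.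

The forecaster expected that the (methoxycarbonyl)methyl member would have the lowest barrier, because its ester group should pull electron density inductively and make the nitrone more electrophilic at no cost in lost conjugation. The forecaster expected that the ethyl member would come next, as a plain reference with no conjugation to give up. The forecaster judged that the allyl member would sit slightly above ethyl because allyl should be slightly withdrawing. The forecaster thought that the cyclopropyl member would stand above these acyclic groups because its bent ring bonds should interact weakly with the pi system and stabilise the starting dipole. The forecaster reasoned that the phenyl member would have the highest barrier, because conjugation with the carbon-nitrogen double bond should stabilise the reactant and would have to be partly broken as nitrogen pyramidalizes.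

To compare the members, energies are given in electronic energy at ωB97M-V/def2-TZVP//B3LYP-D3(BJ)/def2-SVP in the gas phase, unless something else is named, and a barrier is counted from the separated molecules. On the sequence of the five members, the blind forecast that the barriers would rise in the order the (methoxycarbonyl)methyl member, the ethyl member, the allyl member, the cyclopropyl member and the phenyl member does not hold: in rising order of the barrier in electronic energy above the separated molecules at ωB97M-V/def2-TZVP//B3LYP-D3(BJ)/def2-SVP in the gas phase: the phenyl member, 10.3 kcal/mol, and the (methoxycarbonyl)methyl member, 10.9 kcal/mol, about the same; the allyl member, 12.3 kcal/mol; the ethyl member, 13.7 kcal/mol, and the cyclopropyl member, 14.0 kcal/mol, about the same. The whole series spans a range of 3.7 kcal/mol between the lowest and the highest value of the barrier in electronic energy above the separated molecules at ωB97M-V/def2-TZVP//B3LYP-D3(BJ)/def2-SVP in the gas phase in the series.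

The saddle points themselves are the next question. For their description, the charges are IAO charges and the bond orders are of Wiberg's kind, in the IAO basis, at B3LYP-D3(BJ)/def2-SVP. The transition state is early in all five members. How long is the forming C9-C5 contact in each member? At that contact, in rising order of the length of C9-C5 at the transition state: the cyclopropyl member, 2.13 Å, and the ethyl member, 2.14 Å, about the same; the (methoxycarbonyl)methyl member, 2.18 Å, and the allyl member, 2.18 Å, and the phenyl member, 2.19 Å, about the same. Does the C9-C5 distance go along with the barrier?

Among the five members, in every pair that differs in both, the lower barrier in electronic energy above the separated molecules at ωB97M-V/def2-TZVP//B3LYP-D3(BJ)/def2-SVP in the gas phase goes with the longer C9-C5 distance at the transition state; in two further pairs the barrier differs though that distance does not.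

For O2-C1, in rising order of the length of O2-C1 at the transition state: the ethyl member, 2.18 Å, and the allyl member, 2.19 Å, and the (methoxycarbonyl)methyl member, 2.20 Å, and the cyclopropyl member, 2.20 Å, about the same; the phenyl member, 2.25 Å.

What charge does the alkyne carbon C5 carry in each member? The two ring-attached groups give a charge of -0.27 e on C5 at the transition state of the cyclopropyl member and a charge of -0.27 e on C5 at the transition state of the phenyl member. The three groups attached through a methylene carbon give a charge of -0.29 e on C5 at the transition state of the allyl member, a charge of -0.28 e on C5 at the transition state of the ethyl member and a charge of -0.28 e on C5 at the transition state of the (methoxycarbonyl)methyl member.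

The remaining quantity is the energy of the whole step. For the cyclopropyl group on N3, the calculation arrives at a reaction energy for the cyclopropyl member of -52.0 kcal/mol in electronic energy between the separate, relaxed molecules of the two sides at ωB97M-V/def2-TZVP//B3LYP-D3(BJ)/def2-SVP in the gas phase. The phenyl group gives a reaction energy for the phenyl member of -54.5 kcal/mol in electronic energy between the separate, relaxed molecules of the two sides at ωB97M-V/def2-TZVP//B3LYP-D3(BJ)/def2-SVP in the gas phase. Among the methylene-attached groups, allyl comes with a reaction energy for the allyl member of -52.6 kcal/mol in electronic energy between the separate, relaxed molecules of the two sides at ωB97M-V/def2-TZVP//B3LYP-D3(BJ)/def2-SVP in the gas phase. Ethyl has a reaction energy for the ethyl member of -51.5 kcal/mol in electronic energy between the separate, relaxed molecules of the two sides at ωB97M-V/def2-TZVP//B3LYP-D3(BJ)/def2-SVP in the gas phase. The ester-bearing group has a reaction energy for the (methoxycarbonyl)methyl member of -54.6 kcal/mol in electronic energy between the separate, relaxed molecules of the two sides at ωB97M-V/def2-TZVP//B3LYP-D3(BJ)/def2-SVP in the gas phase. Does the reaction energy go along with the barrier?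

Among the five members, in every pair that differs in both, the lower barrier in electronic energy above the separated molecules at ωB97M-V/def2-TZVP//B3LYP-D3(BJ)/def2-SVP in the gas phase goes with the lower reaction energy between the separate, relaxed molecules of the two sides; in one further pair the barrier differs though the reaction energy does not.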